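`N[C-:7](N)[NH+:2]=[CH2:3].N[CH2:6]N`

Two amino groups sit on each of the two carbons that join in this step, C7 and C6, and the reaction as drawn is `N[C-:7](N)[NH+:2]=[CH2:3].N[CH2:6]N>>N[C:7](N)([NH:2][CH3:3])[CH:6](N)N`. A carbon-carbon bond forms, a carbon-hydrogen bond forms, a carbon-hydrogen bond breaks and a carbon-nitrogen double bond becomes a single bond: this pattern the step shares with the other members of its class, steps that start from two molecules, all from a public data set, all recomputed at one level. The sorting looks at the changing bonds and at which of them share an atom, at nothing beyond in the molecules; the members hold up to 10 non-hydrogen atoms.

One molecule is a chain of three heavy atoms, C7, N2 and C3, with the two amino groups on C7 as its only substituents. C7 carries a formal negative charge and no hydrogen. Its neighbour N2 carries a formal positive charge and one hydrogen, and it is double-bonded to C3, a methylene end with two hydrogens. The two formal charges stand on adjacent atoms, and the molecule as a whole is neutral as drawn. The other molecule is a neutral carbon, C6, with two amino groups and two hydrogens, one of which is H6. In this step C7-C6 forms, joining the carbon with the negative charge to the carbon that bears H6. In the same step C6-H6 breaks and C3-H6 forms, at the far end of the chain from C7. The product, `[CH3:3][NH:2][C:7](N)(N)[CH:6](N)N`, has no formal charge on any atom. In it C7 bears two amino groups, N2 and C6; C6 bears two amino groups, C7 and one hydrogen; and C3 is a methyl carbon on N2.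

In this class two molecules meet at the saddle point; its barriers here are measured from the separated molecules, at B3LYP-D3(BJ)/def2-SVP, gas phase, on that level's own geometries and harmonic frequencies. A barrier with zero-point energy is the electronic barrier plus the change in the energy that vibrations retain at absolute zero. This step's barrier is 11.7 kcal/mol in electronic energy and 10.3 kcal/mol with zero-point energy: a correction of -1.4 kcal/mol. 64 of this class's steps give a median correction of -0.9 kcal/mol; their middle four fifths span -1.6 kcal/mol to -0.2 kcal/mol; the step told here lies inside that range. On a further step of the class take 0.9 kcal/mol off the electronic barrier and keep a margin of 0.7 kcal/mol: that held in at least four of five counted steps. Checked on this step itself: 10.8 kcal/mol from the rule, 10.3 kcal/mol from the calculation, a distance of 0.5 kcal/mol, inside the margin.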